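`[BH3-:4][NH3+:9].CC(C)CC[CH:2]=[O:3]`

Bonds to make: H9-O3 and H4-C2. Bonds to break: H9-N9 and B4-H4. I write the reaction as drawn, with its labels, and keep it in front of me: `[BH3-:4][NH3+:9].CC(C)CC[CH:2]=[O:3]>>[BH2:4][NH2:9].CC(C)CC[CH2:2][OH:3]`. As drawn, from left to right, this step is a transfer of two hydrogens from an amine borane to a carbonyl group.

I read the left side. In `[BH3-:4][NH3+:9]`, H9 is bonded to N9 and H4 is bonded to B4. N9 and B4 are bonded to each other. In `CC(C)CC[CH:2]=[O:3]`, C2 and O3 share the double bond of the carbonyl group, and C2 carries the branched chain. I read the right side. In `CC(C)CC[CH2:2][OH:3]`, the former H9 stands on O3 and the former H4 stands on C2. C2-O3 drops to a single bond. The other product is `[BH2:4][NH2:9]`, with H9 and H4 gone from N9 and B4.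

I take stock. Two hydrogens move, H9 from N9 to O3 and H4 from B4 to C2. Both leave one molecule and land on the other. That gives me four bonds to watch, two around each moving hydrogen. I hold on to these four as my measure along the way.

I put my questions down now. Where on the path does the transition state lie? How high is it? Do the bonds change together or one after the other? Each question gets its answer from the calculation, at its own place on the path. Now my scales. Energies are given in electronic energy at B3LYP-D3(BJ)/def2-SVP in the gas phase, unless something else is named, and a barrier is counted from the complex of the two partners. The charges are IAO charges and the bond orders are of Wiberg's kind, in the IAO basis.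

I walk the path from the reactant end. My eye goes to the two bonds around H9 and the two around H4, near the start of the stretch. At 1% of the stretch of the path in which the bonds change the electronic energy at B3LYP-D3(BJ)/def2-SVP in the gas phase is 6.0 kcal/mol above the complex of the two partners, with H9-O3 at 1.68 Å (bond order 0.10), H4-C2 at 2.04 Å (0.06), H9-N9 at 1.04 Å (0.80), B4-H4 at 1.23 Å (0.90).

Next I go to the top of the climb. Where does it come? The transition state comes at 42% of the stretch of the path in which the bonds change. Judged by how far the bond changes have come, the transition state is early. I commit to that place and ask for its height. The climb comes out as a barrier of 12.1 kcal/mol in electronic energy above the complex of the two partners at B3LYP-D3(BJ)/def2-SVP in the gas phase. Beside it I set a barrier of 15.1 kcal/mol in electronic energy above the complex of the two partners at ωB97M-V/def2-TZVP//B3LYP-D3(BJ)/def2-SVP in the gas phase.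

Now the bonds, one hydrogen at a time. I take H4 and its two bonds. B4-H4 reaches half of its change at 44% of the stretch of the path in which the bonds change, and H4-C2 reaches half of its change at 45% of that stretch. I take H9 and its two bonds. H9-N9 reaches half of its change at 48% of that stretch, and H9-O3 reaches half of its change at 48% of that stretch. What do the pairs look like at the transition state itself? B4-H4 and H4-C2 are about equally far along at the transition state. H9-O3 and H9-N9 are about equally far along at the transition state. And the whole stretch? Along the path the bonds change in one stage.

I go on past the transition state and look at the same four bonds. How firmly do O3 and C2 hold their hydrogens now, and what is left of the links to N9 and B4? At 76% of the stretch of the path in which the bonds change the electronic energy at B3LYP-D3(BJ)/def2-SVP in the gas phase is 5.0 kcal/mol below the complex of the two partners, with H9-O3 at 0.98 Å (bond order 0.75), H4-C2 at 1.12 Å (0.82), H9-N9 at 1.70 Å (0.12), B4-H4 at 1.74 Å (0.12). At 76% of that stretch the path is not yet at its end: the energy there lies 8.2 kcal/mol above the minimum at the product end of the path. The calculation gives a reaction energy in electronic energy between the minima at the two ends of the path at B3LYP-D3(BJ)/def2-SVP in the gas phase that comes to -13.2 kcal/mol.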